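Take `C(C)(C)[CH2:2][C:3](=[O:1])[NH:4][c:5]1sc2CN(CCc2c1C(=O)[O:7]CC)C(=O)C`, molecule A, and start at the ethyl end of the ester. Go through O7 to the ester carbonyl carbon and step onto the thiophene ring, which has a saturated ring with an acetylated nitrogen fused along its far edge. The neighbouring ring carbon, C5, is bonded to sulfur and carries N4. N4 holds H4 and the acyl carbon C3, and C3 bears O1 and runs out through the methylene C2 to an isopropyl tip.

Now read `O(C(=O)c1scc([c:13]1[NH:12][C:11](=[O:14])[c:10]1ccc(c[cH:9]1)C(C)(C)C)C)C`, molecule B, from its tert-butyl end. That group sits on a benzene ring opposite C10, and C10 is bonded to C11, which bears O14 and N12. N12 holds H12 and C13, a thiophene carbon flanked by a methyl-bearing carbon and by a carbon with a methyl ester.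

Your question: what does the turn cost in each? The step, each time, is a rotation around the carbon-nitrogen bond in an N-aryl amide. The drawings are alike around the axis: a carbonyl carbon, a nitrogen with its hydrogen, a thiophene carbon, and an ester on the next ring carbon. They part at the other substituent of the carbonyl carbon, an open chain through C2 in molecule A and an aromatic ring through C10 in molecule B. The origin of the energies and geometries is a neural network potential, OrbMol v2.

Molecule A first. The side of O1 of molecule A is held by C5 at the outset and by H4 at the finish. C3-N4 of molecule A moves from 1.37 Å through 1.46 Å at the top to 1.38 Å. O7 belongs to the ester on the neighbouring ring carbon, and H4 is the amide hydrogen. At the outset the contact H4···O7 of molecule A is 1.9 Å, at the top 2.0 Å, at the finish 2.9 Å. A turn about C5-N4 of molecule A comes with the motion, and C3-C2 of molecule A turns as well on the way. Gas-phase electronic energy is meant, measured from the starting form. The turn costs a 17.8 kcal/mol barrier for molecule A. Each barrier comes from one starting conformer only. The step of molecule A ends 6.0 kcal/mol above its start.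

On to molecule B. At the outset C13 of molecule B stands on the side of O14, and at the finish H12 does. The torsion angle O14-C11-N12-H12 of molecule B moves from about 150° through 58° at the top to about 25°. The dihedral angle O14-C11-N12-C13 of molecule B is about 5° at the outset, -76° at the top and about -170° at the finish. At the top both groups on N12 of molecule B lean toward O14, one on each face of the carbonyl plane. At the top C11-N12 of molecule B comes to 1.44 Å; it is 1.38 Å at the outset and 1.38 Å at the finish. C11-O14 of molecule B is 1.21 Å at the outset, 1.20 Å at the top and 1.21 Å at the finish. The total of the bond angles around N12 of molecule B moves from 352° through about 345° at the top to 358°. A turn about C13-N12 of molecule B comes with the motion, and C11-C10 of molecule B turns as well on the way. At the outset the twist about C11-C10 (zero when flat) of molecule B is about 20°, at the top about 5°, at the finish about 35°. Here the price is a barrier of 12.3 kcal/mol for molecule B, paired with a return barrier of molecule B of 8.7 kcal/mol. The end of molecule B lies 3.6 kcal/mol above the start.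

Now set the pair side by side. Molecule B passes over a barrier 5.5 kcal/mol lower than that of molecule A. Look again at the fused ring of molecule A and the tert-butyl benzene of molecule B. The molecules differ in more than the groups next to the axis. Keep the origin of these figures in your notes. OrbMol v2 stands in for ωB97M-V in def2-TZVPD. Add a last caution beside it. Each molecule has a single located transition state here, and others may exist.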